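Notes to self on a double hydrogen transfer between `NCO` and `C=CN=C`. Start with what the drawings show. In `N[CH2:9][OH:1]`, the carbon C9 carries an amino group, the hydroxyl oxygen O1 and the hydrogen H9; O1 carries H1. In `C=C[N:8]=[CH2:7]`, the nitrogen N8 is doubly bonded to the methylene carbon C7 and bears a vinyl group on its other side. The products are `NC=O` and `C=CNC`.

Bookkeeping of the bonds. O1-H1 breaks and C9-H9 breaks on the donor side. H1-C7 forms and H9-N8 forms on the acceptor side. C9-O1 rises to a double bond, and C7-N8 drops to a single bond. The six reacting atoms C9, H9, N8, C7, H1 and O1 make up a ring of six at the transition state.

What would one say from the structures alone? The forecaster reasoned that the pairing of the hydrogens goes against their polarity: the hydrogen on C9 should be hydride-like yet goes to nitrogen, while the hydroxyl hydrogen should be proton-like yet goes to carbon. It reasoned that neither transfer could run off alone into a stabilised ion pair, so the two transfers would stay close and the path would pass over one saddle with no intermediate. For the same reason the forecaster expected a barrier above that of a polarity-matched transfer. Within the single motion, the forecaster thought that the bond from C9 to its hydrogen would be the weakest one to be broken, and that the amino group would push that hydrogen out as the carbonyl begins to form; it thought the bond from oxygen to hydrogen would be stiffer, so that H9 should reach N8 ahead of H1 reaching C7. The forecaster judged that both frameworks would rearrange at once with a moderate driving force, so the saddle should lie near the middle of the path.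

Conventions before any number: energies are given in electronic energy at B3LYP-D3(BJ)/def2-SVP in the gas phase, unless something else is named, and a barrier is counted from the complex of the two partners. Also, the bond orders are of Wiberg's kind, in the IAO basis and the charges are IAO charges.

Now along the path, from the reactant end. The thing to look at there is how the two hydrogens stand between their old and new partners: 1% into the stretch of the path in which the bonds change, the electronic energy at B3LYP-D3(BJ)/def2-SVP in the gas phase stands at 21.8 kcal/mol above the complex of the two partners; H1-C7 is 1.90 Å long (bond order 0.05), H9-N8 is 1.80 Å long (0.06), O1-H1 is 0.97 Å long (0.82), C9-H9 is 1.09 Å long (0.88).

Next question: where is the top, and how high? The calculation gives a 41.9 kcal/mol barrier in electronic energy above the complex of the two partners at B3LYP-D3(BJ)/def2-SVP in the gas phase. With the second functional on the same geometry it gives a 51.2 kcal/mol barrier in electronic energy above the complex of the two partners at ωB97M-V/def2-TZVP//B3LYP-D3(BJ)/def2-SVP in the gas phase. On the height: the blind forecast of 38.0 kcal/mol for the barrier in electronic energy above the complex of the two partners at B3LYP-D3(BJ)/def2-SVP in the gas phase came out 3.9 kcal/mol too low. As for the location, the transition state comes at 56% of the stretch of the path in which the bonds change. On the position: the blind forecast that the transition state would be central holds: judged by how far the bond changes have come, the transition state is central.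

Do the two hydrogens move as a pair at the top? In the calculation, H9-N8 is further along than H1-C7 at the transition state. Along the path, H9-N8 reaches half of its change at 56% of the stretch of the path in which the bonds change, and H1-C7 reaches half of its change at 63% of that stretch. On the sequence: the blind forecast that H9-N8 would change before H1-C7 along the path has the numbers leaning in its favour: they put H9-N8 ahead, though not by enough on every measure for a firm call.

On the shape of the path: the forecast that the path would run in one stage holds: the path has a single stage.

Finally the product end, where the same four bonds are the ones to check again: 97% into the stretch of the path in which the bonds change, the electronic energy at B3LYP-D3(BJ)/def2-SVP in the gas phase stands at -7.2 kcal/mol above the complex of the two partners; H1-C7 is 1.09 Å long (bond order 0.87), H9-N8 is 1.01 Å long (0.87), O1-H1 is 1.65 Å long (0.07), C9-H9 is 1.86 Å long (0.04).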